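What a forecaster could see of this step was the drawing alone, along with the level, the medium and the bonds that change: `[CH:4]#[N+:6][CH2-:7].C[C:5]#[C:2]C1OCCO1>>C[C:5]1=[C:2](C2OCCO2)[CH2:7][N:6]=[CH:4]1`. No energy, length or charge of the calculation was in view. The step drawn here, read from left to right, is a 1,3-dipolar cycloaddition of a nitrile ylide to an alkyne. Partner A is `[CH:4]#[N+:6][CH2-:7]`, which bears C4, N6 and C7, and partner B is `C[C:5]#[C:2]C1OCCO1`, which bears C2 and C5. In partner A, C4 carries one hydrogen and a triple bond to N6, which bears the positive formal charge, and C7 is a methylene end with the negative formal charge. In partner B, a triple bond joins C5, which carries a methyl group, to C2, which carries a ring with two oxygen atoms. Partner A offers its two end carbons, C4 and C7, and partner B offers the two carbons of its triple bond, C5 and C2. Two bonds form, C4-C5 and C7-C2. The triple bonds C5-C2 and C4-N6 are double bonds in the product. The new ring of the product has five members, one of them a nitrogen atom.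

The forecaster reasoned that partner A should be a strongly nucleophilic dipole with a high-lying filled orbital and its largest coefficient on C7, though that last point is probably mistaken, as the largest coefficient in this nitrile ylide is usually placed on C4. The forecaster judged C2 the less electron-rich carbon of the triple bond, given a modest donor on C5 and a weakly withdrawing acetal group on C2, but this too is probably mistaken, as those groups tend to leave C5 the less electron-rich one. On those premises C7 should seek C2, and that bond should run ahead of C4-C5. Both forming distances were expected to be long at the transition state, with C7-C2 clearly the shorter of the two. The forecaster expected a low barrier from so reactive a dipole meeting an unactivated alkyne. The forecaster reasoned that undoing the weak attraction of the complex should add a share to that barrier. The forecaster concluded that a low barrier and a strongly exothermic ring closure should place the transition state early, with long forming bonds.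

Energies come first. Energies are given in electronic energy at PBE0-D3(BJ)/def2-TZVP//B3LYP-D3(BJ)/def2-SVP in the gas phase, unless something else is named, and a barrier is counted from the complex of the two partners. Over the whole step the calculation yields a reaction energy of -93.1 kcal/mol in electronic energy between the minima at the two ends of the path at PBE0-D3(BJ)/def2-TZVP//B3LYP-D3(BJ)/def2-SVP in the gas phase. For the climb, with the saddle point and the minima on both sides kept as optimised at B3LYP-D3(BJ)/def2-SVP, the barrier in electronic energy above the complex of the two partners in the gas phase comes to 13.4 kcal/mol at B3LYP-D3(BJ)/def2-SVP, 13.0 kcal/mol at M06-2X/6-31G(d), 13.9 kcal/mol at M06-2X/def2-TZVP, 12.1 kcal/mol at PBE0-D3(BJ)/def2-SVP and 11.9 kcal/mol at PBE0-D3(BJ)/def2-TZVP. The blind forecast of 10.0 kcal/mol for the barrier in electronic energy above the complex of the two partners at PBE0-D3(BJ)/def2-TZVP//B3LYP-D3(BJ)/def2-SVP in the gas phase came out 1.9 kcal/mol too low, which counts as a hit.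

Attention then moves to the geometry at the top of that climb, one new bond at a time. How far apart are the reacting carbons there? The optimised structure has C4-C5 measuring 2.47 Å at the transition state. The forecast of 2.45 Å for C4-C5 came out 0.02 Å too short, which counts as a hit. The other new bond appears with C7-C2 measuring 2.43 Å. The forecast of 2.15 Å for C7-C2 came out 0.28 Å too short. C4-C5 at the transition state, 2.47 Å, is longer than C7-C2, 2.43 Å. What do these two bonds measure in the finished ring? The reference values are C4-C5 measuring 1.48 Å at the product end of the path and C7-C2 measuring 1.51 Å.

The charges are IAO charges and the bond orders are of Wiberg's kind, in the IAO basis, at B3LYP-D3(BJ)/def2-SVP. How much charge passes between the partners on the way up? In the calculation, partner A has given up 0.09 e of charge at the transition state, and partner B has taken up 0.09 e of charge at the transition state. The end carbons of partner A open with C4 with a charge of -0.23 e at the reactant end of the path and C7 with a charge of -0.27 e. They continue with C4 with a charge of -0.14 e at the transition state and C7 with a charge of -0.22 e.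

How far have the bonds themselves come? The optimised structure carries a bond order of 0.21 for C4-C5 and a bond order of 0.20 for C7-C2. Within the old framework it has a bond order of 2.56 for C5-C2 and a bond order of 1.49 for N6-C7. C4-C5 has covered 19% of the way to its product bond order, and C7-C2 has covered 20% of the way to its product bond order. On average the two forming bonds stand at 20% of their change in bond order. The path runs in one stage, and along the path C7-C2 and C4-C5 change together. At the transition state, C7-C2 and C4-C5 are about equally far along. The blind forecast that the transition state would be early holds: this is an early transition state.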